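Notes on this step, starting from the drawing. The reactant `CC(=O)O[C:3]1=[C:2](Cl)[C:8](=O)[C:6](=[O:4])[N:5]1C` has a ring of five atoms. N5 carries a methyl group, C3 carries an acetoxy group, and C2 carries a chlorine. C8 and C6 are neighbouring carbonyl carbons, and O4 is the oxygen on C6. C6 is bonded to both C8 and N5.

With labels, the step runs `CC(=O)O[C:3]1=[C:2](Cl)[C:8](=O)[C:6](=[O:4])[N:5]1C>>CC(=O)O/[C:3]([C:2](Cl)=[C:8]=O)=[N:5]\C.[C-:6]#[O+:4]`.

The step drawn here, read from left to right, is a loss of carbon monoxide from a pyrrole-2,3-dione to an imidoylketene.

N5-C6 and C6-C8 break, so C6 leaves with O4 as carbon monoxide. In the open chain, N5-C3 rises to a double bond, C8-C2 rises to a double bond, and C2-C3 drops to a single bond.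

How high should this climb be from the structures alone? The forecaster reasoned that the methyl and acetoxy groups would push electron density into the ring and weaken N5-C6. It thought the two adjacent carbonyls would favour opening. The forecaster reasoned that two single bonds would still have to break in one concerted motion. It argued that amide bonds were strong, so it expected a costly climb.

And the end of the step? The forecaster reasoned that the carbon-oxygen triple bond and the conjugated ketene and imine should roughly offset the two lost single bonds and the cyclic conjugation. It expected that balance to fall short, leaving the electronic reaction energy uphill.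

Now for the climb itself. The setting, unless another is named: electronic energy, ωB97M-V/def2-TZVP//B3LYP-D3(BJ)/def2-SVP, the gas phase, with a barrier measured from the reactant at its lowest located minimum.

The calculation gives a barrier of 41.3 kcal/mol in electronic energy above the reactant at its lowest located minimum at ωB97M-V/def2-TZVP//B3LYP-D3(BJ)/def2-SVP in the gas phase. The blind forecast of 37.0 kcal/mol for the barrier in electronic energy above the reactant at its lowest located minimum at ωB97M-V/def2-TZVP//B3LYP-D3(BJ)/def2-SVP in the gas phase turned out 4.3 kcal/mol too low.

From where is this counted? The step starts from one molecule. A second starting point is the end of the path itself, and the count from there comes to a barrier of 41.3 kcal/mol in electronic energy above the minimum at the reactant end of the path at ωB97M-V/def2-TZVP//B3LYP-D3(BJ)/def2-SVP in the gas phase.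

Next comes the level, on unchanged geometries. Side by side, the barrier in electronic energy above the reactant at its lowest located minimum in the gas phase, always with the saddle point and the minima on both sides as optimised at B3LYP-D3(BJ)/def2-SVP, comes to 43.5 kcal/mol at B3LYP-D3(BJ)/def2-SVP, 41.9 kcal/mol at B3LYP/6-31G(d), 43.3 kcal/mol at M06-2X/6-31G(d), 49.7 kcal/mol at ωB97X-D/def2-SVP and 41.3 kcal/mol at ωB97M-V/def2-TZVP.

Taking these in turn against the geometry's own level, from B3LYP-D3(BJ)/def2-SVP to B3LYP/6-31G(d)//B3LYP-D3(BJ)/def2-SVP the barrier, counted from the reactant at its lowest located minimum, falls by 1.6 kcal/mol; both barriers are in electronic energy in the gas phase. The second comparison runs like this: from B3LYP-D3(BJ)/def2-SVP to M06-2X/6-31G(d)//B3LYP-D3(BJ)/def2-SVP the barrier, counted from the reactant at its lowest located minimum, moves by 0.2 kcal/mol: the two values count as about the same; both barriers are in electronic energy in the gas phase. Then from B3LYP-D3(BJ)/def2-SVP to ωB97X-D/def2-SVP//B3LYP-D3(BJ)/def2-SVP the barrier, counted from the reactant at its lowest located minimum, rises by 6.2 kcal/mol; both barriers are in electronic energy in the gas phase.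

Finally, where the step leads. The path ends with a reaction energy of 27.3 kcal/mol in electronic energy between the minima at the two ends of the path at ωB97M-V/def2-TZVP//B3LYP-D3(BJ)/def2-SVP in the gas phase. The optimising level has a reaction energy of 35.3 kcal/mol in electronic energy between the minima at the two ends of the path at B3LYP-D3(BJ)/def2-SVP in the gas phase. Pulling the products apart brings a reaction energy of 29.3 kcal/mol in electronic energy between the separate, relaxed molecules of the two sides at ωB97M-V/def2-TZVP//B3LYP-D3(BJ)/def2-SVP in the gas phase. The blind forecast of 7.0 kcal/mol for the reaction energy in electronic energy between the separate, relaxed molecules of the two sides at ωB97M-V/def2-TZVP//B3LYP-D3(BJ)/def2-SVP in the gas phase turned out 22.3 kcal/mol too low.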